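The bonds that change can be read off the drawn reaction `C=[C:2](C)[NH:6][CH:5](N)[NH2:4]>>[H]/[N:6]=[CH:5]/N.C=[C:2](C)[NH2:4]`. An isopropenyl group hangs on one nitrogen of a carbon that bears three amino nitrogens. C2-N4 forms, N6-C2 breaks and C5-N4 breaks. The products are a formamidine and an enamine, and the reacting atoms form a ring of four atoms at the transition state.

In the calculation, where the path ends, the product molecules lie side by side in one complex.

In e, and in the order reactant end of the path, transition state, product end, the labelled atoms bear these IAO charges, at B3LYP-D3(BJ)/def2-SVP: C2 0.14, 0.21, 0.13; N6 -0.34, -0.55, -0.53; C5 0.20, 0.20, 0.14; N4 -0.57, -0.32, -0.49.

N4 is the nitrogen of a primary amino group on the central carbon C5, and in the product it sits on the alkene carbon C2. The calculation finds that of the three places it is at the transition state that N4 is most positive: by 0.25 e against the reactant end of the path, by 0.17 e against the product end.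

N6 is the secondary nitrogen that links C5 to the isopropenyl group, and it ends as the imine nitrogen of the formamidine. For this atom, on the way to the transition state N6 has become more negative by 0.21 e: the largest such shift among the labelled atoms.

Again reactant end, transition state, product end of the path: the Wiberg orders (IAO basis, at B3LYP-D3(BJ)/def2-SVP) of the bonds that change: C2-N4 0.00, 0.80, 1.11; N6-C2 1.13, 0.60, 0.00; C5-N4 0.98, 0.70, 0.00; C5-N6 0.99, 1.11, 1.81.

C2-N4 joins the amino nitrogen to the substituted alkene carbon, while C5-N4 is the link of that same nitrogen to the central carbon. Computed along the path, among the bonds that form or break the one furthest along at the transition state is C2-N4, which forms, at 73% of its change in bond order; the one least far along is C5-N4, which breaks, at 29%.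

N6-C2 is the bond between the secondary nitrogen and the isopropenyl carbon. At the saddle point, the transition state has a single imaginary frequency of 479i cm-1; of the stretching of the three forming and breaking bonds in that mode N6-C2 makes up the largest share, 51%.

The Wiberg orders of an atom's own changing bonds, summed at the reactant end of the path, then at the transition state, then at the product end: N4 (C2-N4 and C5-N4): 0.98, 1.50, 1.11, with its highest value at the transition state; N6 (N6-C2 and C5-N6): 2.12, 1.71, 1.81, with its lowest value at the transition state.

Highest at the transition state, by 0.10 or more against both ends, in 97, neither highest nor lowest by that much in 2, lowest in 1: that is how the sum of the orders of an atom's changing bonds stands in every 100 labelled nitrogen and oxygen atoms, in the steps computed for this set as this one was, that have two or more such bonds and are more positive at the transition state than at either end of the path; N4 is among the 97 with the highest sum at the transition state.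

Passing the amino group from the central carbon to the alkene carbon through the four-membered ring has a barrier of 67.1 kcal/mol in electronic energy above the minimum at the reactant end of the path at ωB97M-V/def2-TZVP//B3LYP-D3(BJ)/def2-SVP in the gas phase.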